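`C[C:6]1=[C:7](Cl)[C@@H:2]2CC[C@H:4]1[C:1]2=[O:3]`

C2-C1 and C4-C1 break, and C2-C7 and C6-C4 rise to double bonds, in the reaction drawn as `C[C:6]1=[C:7](Cl)[C@@H:2]2CC[C@H:4]1[C:1]2=[O:3]>>C[C:6]1=[CH:4]CC[CH:2]=[C:7]1Cl.[C-:1]#[O+:3]`. The step drawn here, read from left to right, is a cheletropic loss of carbon monoxide from a cyclic ketone to a diene. The reactant is a bicyclic ketone. Its carbonyl carbon C1, double-bonded to O3, is a one-atom bridge between the two bridgehead carbons C2 and C4, and each bridgehead carries one hydrogen. Two further bridges of two atoms each join these same bridgeheads. One is a chain of two methylene groups, and it takes no part in the bond changes. The other is the alkene made of C6 and C7. C6 bears a methyl group and is bonded to C4, while C7 bears a chlorine atom and is bonded to C2. The skeleton therefore holds a six-membered ring of C2, C7, C6, C4 and the two methylene carbons, spanned by C1, and two five-membered rings that share C1, C2 and C4. The carbonyl carbon is bonded to no atom other than O3 and the two bridgeheads, so the loss of both its ring bonds frees it from the skeleton. It departs with O3 as carbon monoxide, `[C-:1]#[O+:3]`, in which C1-O3 rises to a triple bond and formal charges appear, negative on C1 and positive on O3. C7-C6 drops to a single bond. What remains is the six-membered ring of `C[C:6]1=[CH:4]CC[CH:2]=[C:7]1Cl`, a cyclohexadiene with its two double bonds joined through C7 and C6, the methyl group and chlorine atom on those two carbons. Both barriers are electronic energies in the gas phase, counted from the reactant at its lowest located minimum, on geometries from B3LYP-D3(BJ)/def2-SVP. This step's barrier is 35.3 kcal/mol at B3LYP-D3(BJ)/def2-SVP and 38.5 kcal/mol at ωB97M-V/def2-TZVP: it moves by +3.2 kcal/mol. Among the 378 steps of its class computed alike the median move is +2.5 kcal/mol; between +1.2 kcal/mol and +3.4 kcal/mol lie eight of ten: this step lies inside that span. A next step of this class computed alike: its barrier at B3LYP-D3(BJ)/def2-SVP plus the class's median, give or take 1.3 kcal/mol, is what to expect at ωB97M-V/def2-TZVP: it held in eight of ten or more of these steps. This step's own sum, 37.8 kcal/mol, misses its barrier at ωB97M-V/def2-TZVP by 0.7 kcal/mol: within the allowance.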